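Student: In `C/[N:1]=[C:4](C)/[N:2]=[C:6](/C)[CH2:9]O>>C[N:1]([C:4](C)=[N+:2]=[C-:6]C)[CH2:9]O`, which bonds change, and how high is the climb?

Begin with what the drawing shows. The reactant `C/[N:1]=[C:4](C)/[N:2]=[C:6](/C)[CH2:9]O` holds a chain of four reacting atoms, N1, C4, N2 and C6. N1 bears a methyl group. C4 bears a methyl group. C6 bears a methyl group and the hydroxymethyl carbon C9, whose oxygen carries the hydroxyl hydrogen. In the product `C[C-:6]=[N+:2]=[C:4](C)[N:1](C)[CH2:9]O` the hydroxymethyl group sits on N1. Two bonds are therefore exchanged between the two drawings: C9-C6 breaks and C9-N1 forms. The product is drawn with a formal positive charge on N2 and a formal negative charge on C6. C9 and the four chain atoms make a ring of five atoms at the saddle point.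

What would one expect from the structures alone? The forecaster reasoned that a saturated carbon bridging the two ends of the chain should have poor overlap at both ends. It reasoned that nothing in the molecule would push the shift along as an ionic process, and that the hydroxyl group should give scant help. The forecaster judged that the charge-separated product should lie above the reactant, and that the barrier should be very high for both reasons. On the geometry, the forecaster argued that carbanion character at C6 would be the main feature of the product, so that C9-C6 should be largely broken at the transition state. The forecaster thought that N1 would accept the carbon reluctantly, so that C9-N1 should be only partly made.

Now the saddle point itself. The calculation gives 2.16 Å for C9-N1 and 2.37 Å for C9-C6 at the transition state. On the forming bond: the forecast of 2.05 Å for C9-N1 was 0.11 Å too short, which counts as a hit. On the breaking bond: the forecast of 2.25 Å for C9-C6 was 0.12 Å too short, which counts as a hit.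

Distances alone do not tell how much bonding is present, so a word on the measure is needed: the bond orders are of Wiberg's kind, in the IAO basis and the charges are IAO charges, at B3LYP-D3(BJ)/def2-SVP on the data set's geometries. By that measure the calculation finds C9-N1 with a bond order of 0.35 at the transition state and C9-C6 with a bond order of 0.38. On how far each has come: C9-N1 has made 35% of its change in bond order, and C9-C6 has made 61% of its change in bond order. On the two compared: the blind forecast that C9-C6 would be further along than C9-N1 at the transition state holds: at the transition state, C9-N1 is less advanced than C9-C6. The chain answers as well, and the calculation gives C4-N1 with a bond order of 1.59 at the transition state and C4-N2 with a bond order of 1.23. Where does that place the saddle point between the two sides? The calculation finds that on average the two forming and breaking bonds stand at 48% of their change in bond order, and the saddle point is central.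

Does the migrating carbon carry charge there? The calculation puts C9 with a charge of 0.00 e at the transition state, beside C6 with a charge of -0.05 e and N1 with a charge of -0.26 e.

Only now the energies, and a convention comes with them: the level is B3LYP-D3/TZVP in the gas phase and the energies are given in electronic energy, unless something else is named; a barrier is counted from the reactant as the data set optimised it on its own. The saddle point and the energies, at B3LYP-D3/TZVP, come from the RGD1 data set, which assigned the saddle point to this reaction with a trained classifier and reports no path followed from it at a DFT level; ours, on the data set's geometries, are the bond orders and charges, at B3LYP-D3(BJ)/def2-SVP. The calculation gives an 83.3 kcal/mol barrier in electronic energy at B3LYP-D3/TZVP in the gas phase (above the reactant as the data set optimised it on its own). On the barrier height: the blind forecast of 55.0 kcal/mol for the barrier in electronic energy at B3LYP-D3/TZVP in the gas phase (above the reactant as the data set optimised it on its own) was 28.3 kcal/mol too low. For the two sides set against each other the calculation gives a 39.0 kcal/mol reaction energy in electronic energy at B3LYP-D3/TZVP in the gas phase (between the molecules of the two sides, each as the data set optimised it on its own). For the way back the calculation gives a reverse barrier of 44.3 kcal/mol in electronic energy at B3LYP-D3/TZVP in the gas phase (above the product as the data set optimised it on its own).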